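Which bonds change in this gold complex, and what does the step cost?

`[Au+:5]<-1(<-[C:6]2N(C)C(C)=C(N2C)C)<-[C:8](#[C:2]1C)c1cccc(CN(C)C(c2oc3c(c2)cccc3)=[O:3])c1[NH2:4]>>[Au:5]([C:8]1=[C:2]([NH2+:4]c2c(CN(C)C(=[O:3])c3oc4c(cccc4)c3)cccc21)C)<-[C:6]1N(C)C(=C(C)N1C)C`

As drawn, C2-N4 forms while Au5-C2 breaks. Structures and energies were obtained with the neural network potential OrbMol v2. An arrow in the drawing shows a ligand atom that lends electrons to the metal, and arrows from neighbouring carbons stand together for one side-on hold. On Au5 sit C6 of the carbene and the alkyne carbons C8 and C2. The step is the attack of an ortho heteroatom on an aryl alkyne bound to gold. The ligands on Au5 at the start include a tetramethyl imidazolylidene carbene. C2 carries a methyl group, and C8 carries a benzene ring with the amino nitrogen N4 on the neighbouring ring carbon, while a methylene group beside N4 leads to an amide with the oxygen O3 and a benzofuran ring. This is one step of the cycle, from a complex taken as formed. The complex is a cation with one charge, taken without a counterion.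

The forecaster saw the drawing, the kind of step, the method and a note on the starting form, but no number. The forecaster took the carbene opposite the alkyne as a strong donor that tempered the gold cation into a soft, moderately electrophilic activator and limited the positive charge on C2 and C8. It judged N4 a modest nucleophile, its lone pair partly shared with the ring, yet held near C2 by the ortho arrangement. The closure was endo, and it reckoned the main cost lay in bending the alkyne and slipping gold toward C8, along with lost aniline conjugation, while the methyl on C2 added slight hindrance but helped carry positive charge there, which gave a moderate barrier. For the end it pictured a vinyl gold species with an ammonium not yet deprotonated, a charge separation only modestly repaid in the gas phase by the new sigma bonds. The forecaster reasoned that the amide oxygen O3 could hydrogen-bond to H4a and steady the ammonium, which pointed to a mildly exothermic step. It placed the saddle point early to central, with the forming bond to N4 still clearly longer than its final value and the bond from gold to C2 stretched well beyond its side-on value.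

OrbMol v2 aims to copy ωB97M-V/def2-TZVPD; a small network trained at that level on similar steps corrected its electronic energies. Zero-point energy is left out of the electronic energies. Gas-phase electronic energy is meant, counted from the starting form, except where stated. The ring closure needs a climb of 12.7 kcal/mol in electronic energy to the saddle point. A single initial conformer lies behind the barrier. On the barrier in electronic energy the forecaster offered 15.0 kcal/mol, which is 2.3 kcal/mol too high. The step ends 17.8 kcal/mol below its start in electronic energy. On end minus start in electronic energy the forecaster gave -5.0 kcal/mol, which is 12.8 kcal/mol too high. The product form then faces an activation barrier of 30.5 kcal/mol in electronic energy for the way back. The step also carries a free energy barrier of 14.8 kcal/mol at 298 K and one atmosphere (Grimme's treatment of low modes). The thermal terms were taken from the uncorrected potential. The free energy of the step at 298 K comes to -11.7 kcal/mol.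

Now for the distances. C2-N4 moves from 2.31 Å at the saddle point to 1.50 Å in the product form. The forecast of 1.97 Å for C2-N4 at the saddle point turned out 0.34 Å too short. Au5-C2 runs from 2.23 Å in the reactant form to 2.66 Å in the transition structure and to 3.05 Å in the product form. The guess for Au5-C2 at the saddle point, 2.52 Å, came out 0.14 Å too short. At the transition state Au5-C8 measures 2.09 Å; it is 2.22 Å in the reactant form and 2.05 Å in the product form. C8-C2 moves from 1.23 Å in the reactant form to 1.26 Å at the saddle point and to 1.34 Å in the product form. In the reactant form the angle Au5-C8-C2 is 74°, at the transition state 102°, in the product form 127°. At the saddle point the angle C6-Au5-C8 is 176°, in the product form 179°. Finally, follow H4b and H4a on N4. H4b···O3 runs from 1.8 Å through 1.9 Å in the transition structure to 3.0 Å. H4a···O3 passes from 3.4 Å in the reactant form to 3.0 Å in the transition state and to 1.6 Å in the product form.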